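`O=C(O)/C=C/c1ccc(/C(c2ccc3[nH]ncc3c2)=[C:4](\c2ccccc2)[CH:3]2[CH2:2][CH2:5][CH2:7][CH2:1][CH2:6]2)cc1`

The cyclohexane ring C3-C6-C1-C7-C5-C2 is the moving part of this molecule: `O=C(O)/C=C/c1ccc(/C(c2ccc3[nH]ncc3c2)=[C:4](\c2ccccc2)[CH:3]2[CH2:2][CH2:5][CH2:7][CH2:1][CH2:6]2)cc1`. The ring hangs from alkene carbon C4 through the bond C3-C4. C4 also carries a phenyl group, and the other alkene carbon carries an indazole and a phenylene ring bearing an acrylic acid chain. What happens here is a cyclohexane ring leaving its chair. C4 on C3 is equatorial in the starting chair. OrbMol v2, a neural network potential, gave the numbers.

The forecast, made blind from the drawing, took the unsubstituted ring as its baseline, for this is a plain saturated carbocycle with a single substituent at C3. Leaving the chair was reckoned to force the ring torsions through eclipsing at a half-chair-like saddle point with four or so ring atoms nearly coplanar, and the twist-boat beyond it was taken to keep some torsional strain. The substituent was the open question: C4 belongs to a fully substituted alkene, and to avoid strain along the double bond the hydrogen on C3 was pictured lying roughly in the alkene plane, pointing toward the neighbouring cis aryl, with C2 and C6 straddling that plane. The equatorial chair suits this arrangement, the forecaster reasoned, making the start a comfortable minimum with no axial penalty. On distortion the torsions at C3 change and C2 or C6 moves closer to the phenyl on C4 or the cis aryl, which was judged to add a small penalty at the saddle point. In the twist-boat C4 can take a pseudo-equatorial or isoclinal site, leaving only slight crowding, while the acrylic acid and indazole portions were taken to stay distant spectators whose aryl rings adjust their twist a little, though calling the indazole distant was a mistake, as it is itself the neighbouring cis aryl. The forecast therefore settled on values slightly above those of the parent ring.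

From the chair the ring goes over to a twist-boat. Read electronic energy, gas phase, counted from the start, save where noted. The path crosses a saddle point 11.3 kcal/mol above the start in electronic energy, with a free energy barrier of 11.2 kcal/mol (298 K, Grimme). Only one starting conformer was followed. The guess for the barrier, 11.0 kcal/mol, lay 0.3 kcal/mol too low. The second minimum sits 5.6 kcal/mol above the first in electronic energy. The free energy of the step comes to 5.5 kcal/mol. On end minus start the forecaster said 6.0 kcal/mol, which is 0.4 kcal/mol too high. The second minimum holds a return barrier of 5.7 kcal/mol in electronic energy. The step stops short of the other chair, which was not computed. The ring's puckering amplitude goes from 0.58 Å in the chair to 0.60 Å at the saddle point and to 0.80 Å in the twist-boat. The potential was trained on ωB97M-V/def2-TZVPD.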